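`CO[C:7]1=[CH:8][CH:2]=[CH:5]C1.O=C[CH:3]=[CH2:4]`

The diene `CO[C:7]1=[CH:8][CH:2]=[CH:5]C1` is a ring of five carbons with double bonds C7-C8 and C2-C5, and its methoxy group sits on C7, one end of the diene. The other end, C5, carries only hydrogen and the ring methylene. The alkene partner reacts through C3 and C4, and C4 is a bare methylene end in both members. Two bonds form, C7-C3 and C5-C4. The one change between the members sits directly on C3, a carbon of one new bond: the formyl member has `[CH2:4]=[CH:3]C=O`, the nitro member `C=C[N+](=O)[O-]`. The reacting atoms form a ring of six atoms at the transition state, which is endo in both members.

From the structures one would expect a normal-electron-demand cycloaddition between a diene made electron-rich by the methoxy group and an alkene made electron-poor by the group on C3. The forecaster reasoned that both members shared the same pairing of C5 with C4 and C7 with C3, so that this contribution would cancel in the comparison. The forecaster judged that the difference came down to the group on C3. A nitro group was expected to withdraw far more strongly than a formyl group, through a cationic nitrogen bearing two oxygens. That stronger pull should lower the empty orbital of the alkene and should narrow the gap to the occupied orbital of the diene. The forecaster argued that the formyl group would need to be held s-cis, while the nitro group would have no such preference to pay for. The forecaster concluded that the nitro member would have the lower barrier and committed to a definite figure for the gap between the two.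

Unless something else is named, an energy here is an electronic energy at ωB97M-V/def2-TZVP on geometries from B3LYP-D3(BJ)/def2-SVP in the gas phase, and a barrier is counted from the separated molecules. The blind forecast that the nitro member would have the lower barrier holds: the barrier in electronic energy above the separated molecules at ωB97M-V/def2-TZVP//B3LYP-D3(BJ)/def2-SVP in the gas phase for the nitro member, 6.1 kcal/mol, is lower than that for the formyl member, 9.9 kcal/mol. On the size of the gap, the blind forecast of 3.5 kcal/mol for the gap by which the nitro member would lie below the other, both barriers taken in electronic energy above the separated molecules at ωB97M-V/def2-TZVP//B3LYP-D3(BJ)/def2-SVP in the gas phase, came out 0.3 kcal/mol too small, which counts as a hit. In the calculation, the barrier in electronic energy above the separated molecules at ωB97M-V/def2-TZVP//B3LYP-D3(BJ)/def2-SVP in the gas phase of the formyl member lies 3.8 kcal/mol above that of the nitro member.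

The transition states come next. By bond order is meant the Wiberg bond order in the IAO basis, by charge the IAO charge, at B3LYP-D3(BJ)/def2-SVP. The transition state is early in both members. Taking the two forming bonds in each member, at the transition state of the nitro member, C5-C4 is further along than C7-C3, and at the transition state of the formyl member, C5-C4 is further along than C7-C3. On C3, the atom that carries the change, the charge on C3 at the transition state of the nitro member, -0.18 e, is more positive than that at the transition state of the formyl member, -0.26 e. For the remaining measures of these structures, the two members are about the same in the mean share of their change in bond order that the two forming bonds have made, the charge on C7, the charge on C5, the charge on C4 and the synchronicity, all at the transition state.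

In the drawn products `CO[C@@:7]12[CH:8]=[CH:2][C@@H:5]([CH2:4][C@H:3]1C=O)C2` and `CO[C@@:7]12[CH:8]=[CH:2][C@@H:5]([CH2:4][C@H:3]1[N+](=O)[O-])C2`, the methoxy group stays on C7 and the varied group on C3. There C8-C2 rises to a double bond, while C7-C8, C2-C5 and C3-C4 each drop to a single bond. For the step as a whole, the reaction energy in electronic energy between the separate, relaxed molecules of the two sides at ωB97M-V/def2-TZVP//B3LYP-D3(BJ)/def2-SVP in the gas phase for the formyl member, -26.5 kcal/mol, is higher than that for the nitro member, -30.0 kcal/mol. With the method that supplied the geometries, the barrier in electronic energy above the separated molecules at B3LYP-D3(BJ)/def2-SVP in the gas phase for the nitro member, -1.4 kcal/mol, is lower than that for the formyl member, 3.2 kcal/mol.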